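`COC(=O)C[C:6](=[O:8])[SiH:9](C)C`

Reading the groups at the reacting atoms off the drawing: C6 is a carbonyl carbon, O8 is its oxygen, and Si9 is a silicon bonded straight to C6, as in `COC(=O)C[C:6](=[O:8])[SiH:9](C)C>>COC(=O)C[C:6][O:8][SiH:9](C)C`.

The step drawn here, read from left to right, is a 1,2-shift of silicon from carbon to oxygen in an acylsilane.

Left side, `COC(=O)C[C:6](=[O:8])[SiH:9](C)C`: a methyl ester whose methylene carbon is bonded to C6. Si9 carries one hydrogen and two methyl groups beside its bond to C6. C6 holds four drawn bonds here, two of them to O8.

Right side, `COC(=O)C[C:6][O:8][SiH:9](C)C`: one molecule again, an isomer of the left side, and a siloxycarbene as drawn. C6 has two drawn bonds and no hydrogen. O8 is a terminal carbonyl oxygen on the left and a bridge between C6 and Si9 on the right.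

Bond by bond: Si9-O8 is new on the product side, Si9-C6 is gone, and C6-O8 drops to a single bond. The left side has two carbonyl groups, the ester's and the one at C6, with the methylene carbon between them. The right side has one carbonyl group, the ester's, and the methylene carbon now links it to the carbene carbon C6.

Geometries, harmonic frequencies and energies are all computed at B3LYP-D3(BJ)/def2-SVP in the gas phase; throughout this class one molecule becomes another; for both reaction energies the reactant side's energy is taken off the product side's: a difference between the reactant and the product, each at its lowest located minimum; 298.15 K, every species an ideal gas at 1 atm.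

The electronic reaction energy of this step, 32.3 kcal/mol, becomes 31.1 kcal/mol in free energy: the correction amounts to -1.2 kcal/mol.

The entropy term alone comes to -0.5 kcal/mol: as many molecules leave as entered, and what changes is mostly vibration; beside the entropy term stands -0.7 kcal/mol of zero-point energy and thermal enthalpy.

Over all 14,077 computed steps in which one molecule becomes another, whatever their class, none larger than 26 non-hydrogen atoms, the middle one of the corrections is 0.0 kcal/mol; four in five stay between -1.7 kcal/mol and +2.8 kcal/mol; a step of an unknown class can go by its electronic reaction energy alone, give or take 2.8 kcal/mol.

Narrowed to this class (105 counted steps) the median correction is -0.8 kcal/mol and four in five fall between -1.5 kcal/mol and -0.1 kcal/mol; the step told here stands inside that range.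

To estimate the reaction energy in free energy of a further step of this class, take 0.8 kcal/mol off its electronic reaction energy and allow 0.7 kcal/mol (how far that range reaches from its median); what the margin covers is the correction's spread, not the error of a reaction energy.

Worked on this step, the rule by the count of molecules keeps 32.3 kcal/mol; computed: 31.1 kcal/mol; 1.2 kcal/mol apart, inside the count's margin of 2.8 kcal/mol.

The class's rule yields 32.3 kcal/mol less 0.8 kcal/mol, that is 31.5 kcal/mol, and leaves 0.4 kcal/mol to the computed 31.1 kcal/mol: inside the class's margin of 0.7 kcal/mol; here the class's rule comes nearer.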